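When you swap the group on sulfur, what at the transition state goes with the barrier? Start with the reaction as drawn, here for the pentafluorophenyl member: `C[C:6]#[CH:2].Fc1c(F)c(F)c([S:7][OH:3])c(F)c1F>>C/[CH:6]=[CH:2]/[S@:7](c1c(F)c(F)c(F)c(F)c1F)=[O:3]`. You have the alkyne `[CH:2]#[C:6]C`, in which C6 carries the methyl group and C2 is the terminal carbon. Its partner is `[OH:3][S:7]c1c(F)c(F)c(F)c(F)c1F`, in which S7 holds the ring and O3, and O3 holds H3. Read the labels across the arrow: O3-H3 breaks, C6-H3 forms and C2-S7 forms. Now replace the ring with a cyclopentyl group, and the partner becomes `[OH:3][S:7]C1CCCC1`. Everything else stays as it was. The varied group stands directly on S7, an atom that gains a bond in this step.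

What, then, is open? Does the barrier move, and in which direction? Does the new bond at S7 differ between the two members? Where does the travelling hydrogen stand in each?

Begin with the energies. Energies are given in electronic energy at ωB97M-V/def2-TZVP//B3LYP-D3(BJ)/def2-SVP in the gas phase and a barrier is counted from the separated molecules, unless something else is named. From the cyclopentyl member to the pentafluorophenyl member the barrier in electronic energy above the separated molecules at ωB97M-V/def2-TZVP//B3LYP-D3(BJ)/def2-SVP in the gas phase goes up by 3.3 kcal/mol, from 17.0 kcal/mol to 20.3 kcal/mol.

Now you look at the two transition states. The group stands on S7. The bond to ask about now is C2-S7. How long is it in each member? C2-S7 at the transition state of the cyclopentyl member, 2.34 Å, is shorter than that bond at the transition state of the pentafluorophenyl member, 2.38 Å.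

Then take O3-H3, the bond that breaks. What do you find there? O3-H3 at the transition state of the pentafluorophenyl member, 1.21 Å, is longer than that bond at the transition state of the cyclopentyl member, 1.15 Å.

And at the other end of the hydrogen's path, what does the forming bond measure? C6-H3 at the transition state of the pentafluorophenyl member, 1.39 Å, is shorter than that bond at the transition state of the cyclopentyl member, 1.47 Å.

Lengths are one measure; how far have the bonds come? Bond orders are Wiberg bond orders in the IAO basis, at B3LYP-D3(BJ)/def2-SVP. The mean share of their change in bond order that the three forming and breaking bonds have made at the transition state of the cyclopentyl member, 40%, and that at the transition state of the pentafluorophenyl member, 42%, are about the same. How do the two bonds to H3 stand against each other within each member? At the transition state of the cyclopentyl member, O3-H3 and C6-H3 are about equally far along, and at the transition state of the pentafluorophenyl member, O3-H3 and C6-H3 are about equally far along. How evenly do the three bonds change? The synchronicity at the transition state of the pentafluorophenyl member, 0.99, is larger than that at the transition state of the cyclopentyl member, 0.92. And where on the path does each saddle point sit? The transition state of the cyclopentyl member is early, and the transition state of the pentafluorophenyl member is central.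

Finally, look at where the step ends: at `C/C=C/[S@@](=O)c1c(F)c(F)c(F)c(F)c1F` for the pentafluorophenyl member and at `C/C=C/[S@@](=O)C1CCCC1` for the cyclopentyl member. The reaction energy in electronic energy between the separate, relaxed molecules of the two sides at ωB97M-V/def2-TZVP//B3LYP-D3(BJ)/def2-SVP in the gas phase for the pentafluorophenyl member, -24.6 kcal/mol, is higher than that for the cyclopentyl member, -30.7 kcal/mol.

Does the C6-H3 distance at the transition state go along with the barrier here?

In this pair the lower barrier in electronic energy above the separated molecules at ωB97M-V/def2-TZVP//B3LYP-D3(BJ)/def2-SVP in the gas phase goes with the longer C6-H3 distance at the transition state.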